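The forecaster thought of the ester group first on seeing `c1sc(cc1)-c1scc(C(NC/[CH:2]=[CH:5]/C(OC)=O)=O)n1.[CH:4]1C[CH:3]=[CH:8][CH:6]=1.c1cc(ccc1)Nc1c(c(=O)c1Nc1ccccc1)=O>>N(C(c1csc(-c2sccc2)n1)=O)C[C@H:2]1[C@H:5](C(OC)=O)[C@@H:4]2[CH:6]=[CH:8][C@H:3]1C2.c1(c(c(c1Nc1ccccc1)=O)=O)Nc1ccccc1`. In kind, the step is a Diels-Alder reaction of an unsaturated carbonyl compound with a squaramide beside it. The forecaster was given the drawings, the bonds that change, the method and what was asked, but no number.

Which new bond should be the shorter at the transition state? The forecaster reasoned that the ester group would polarise the alkene. It expected C2 to be the more electrophilic end, with C5 alpha to the carbonyl. The forecaster concluded that the bond from C2 to C3 should run ahead of the bond from C5 to C4. It assumed that the diphenylsquaramide would activate the ester carbonyl and increase this imbalance. It judged that the substituted methylene on C2 would offset the bias slightly, so it expected a moderate difference between the two lengths.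

How high should the barrier be? The forecaster pictured the partners as associated in the reactant. It reasoned that part of that stabilisation would be lost at the transition state, which would raise the barrier. The forecaster argued that the extra substituent would make the alkene less reactive and add to the barrier. It thought that activation by the diphenylsquaramide would take back a similar amount. The forecaster concluded that these effects would balance out to a single estimate.

The calculation now answers, one question at a time. The neural network potential OrbMol v2 produced geometries and energies. The potential was built to copy ωB97M-V/def2-TZVPD. Energies and geometries both carry a correction from a small network trained on related steps at the potential's target DFT level. Before any energy, one convention applies: numbers mean gas-phase electronic energy, counted from the minimum at the start of the path; at the reactant end the molecules form a single complex.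

How high does the barrier lie, then? The computation yields an activation barrier of 19.8 kcal/mol. The blind guess of 17.0 kcal/mol for the barrier proved 2.8 kcal/mol too low. The barrier is counted from a single arrangement and conformer of the partners, and a lower one may exist.

And the energy of the whole step? This step has an energy of reaction of -19.9 kcal/mol from the first minimum to the last, with the products still together as one complex.

How far do the bonds change at the saddle point? Bond orders are of Wiberg's kind, by GFN2-xTB. C2 and C3 belong to different molecules in the reactants, as do C5 and C4. Between the drawn reactants and the product, C2-C3 and C5-C4 form, C5-C2, C3-C8 and C6-C4 drop to single bonds, and C8-C6 becomes double. The two forming bonds show a C2-C3 bond order of 0.42 at the saddle and a C5-C4 bond order of 0.20. The alkene bond has a C5-C2 bond order of 1.42. The ring of the cyclopentadiene has a C3-C8 bond order of 1.40, a C8-C6 bond order of 1.39 and a C6-C4 bond order of 1.52.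

What are the lengths of the two new bonds? The product has C2-C3 of length 1.57 Å at the end of the path and C5-C4 at 1.58 Å at the product end of the path. The optimised transition state has a C2-C3 length of 2.05 Å. The forecast of 2.08 Å for C2-C3 lay 0.03 Å too long. The other new bond comes in at C5-C4 at 2.44 Å in the transition state. The forecast of 2.52 Å for C5-C4 proved 0.08 Å too long. The drawing leaves out a hydrogen bond from a hydrogen on nitrogen of the diphenylsquaramide to a carbonyl oxygen (two bonds from C5), present at all three points. A hydrogen bond that is not drawn joins another hydrogen on nitrogen of the diphenylsquaramide to a carbonyl oxygen (two bonds from C5) at all three points. The carbonyl group on the alkene lies under the diene (endo), and the other approach is not told here.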